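`CC(=O)OC[N+:1]([CH-:8][CH:3]=[CH2:2])=[CH2:5]`

The question: which bonds change in the step below, what barrier does the calculation give for it, and how does that barrier stand among steps of its class?

Three substituents sit on N1 in the reaction `CC(=O)OC[N+:1]([CH-:8][CH:3]=[CH2:2])=[CH2:5]>>CC(=O)OC[N:1]1[CH:8]=[CH:3][CH2:2][CH2:5]1`: an acetoxymethyl group, the methylene end C5, joined to N1 by a double bond, and C8, which bears one hydrogen and is bonded to the vinyl unit of C3 and C2. As drawn, from left to right, this step is a 1,5-electrocyclisation of a C-vinyl azomethine ylide.

The reactant is a single neutral molecule with two formal charges, plus on N1 and minus on C8. Its atoms C5, N1, C8, C3 and C2 form an open chain in that order. The two ends of this chain, C5 and C2, are methylene carbons, each with two hydrogens and no other substituent. C3 bears one hydrogen. The methylene of the acetoxymethyl group links N1 to the ester oxygen, and the acetyl group stands beyond that oxygen. The atoms of the ester group are outside the set of atoms whose bonds change.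

C5-C2 forms, and no bond breaks. Three bonds change order as drawn: N1-C5 drops to a single bond, C3-C2 drops to a single bond, and C8-C3 rises to a double bond. The product `CC(=O)OC[N:1]1[CH:8]=[CH:3][CH2:2][CH2:5]1` has a new five-membered ring, closed by C5-C2, which holds N1 and four carbons. Both formal charges have gone, C2 and C5 are now ring methylenes, and N1 keeps its acetoxymethyl group.

Gas phase, electronic energies, barriers from the reactant at its lowest located minimum; the geometries come from B3LYP-D3(BJ)/def2-SVP. 10.2 kcal/mol at B3LYP/def2-SVP, 9.4 kcal/mol at B3LYP-D3(BJ)/def2-SVP: this step's barrier moves by -0.8 kcal/mol between the two. That move has a median of -0.5 kcal/mol in its class (93 steps computed alike) and runs from -1.0 kcal/mol to +0.1 kcal/mol in eight of ten: this step lies inside that span. The class's median move, -0.5 kcal/mol, is small: what counts on a next step of this class computed alike is the allowance: the barrier at B3LYP/def2-SVP with the median added came within 0.6 kcal/mol of the barrier at B3LYP-D3(BJ)/def2-SVP in eight of ten or more of these steps. On this step itself 10.2 kcal/mol with the median added gives 9.7 kcal/mol, 0.3 kcal/mol from the 9.4 kcal/mol at B3LYP-D3(BJ)/def2-SVP: within that allowance; without the median added the miss is 0.8 kcal/mol; this step is itself among the 93 steps counted.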